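Question: for the rearrangement `C[C@@H]1[C@H:4]([C:2]#[CH:8])[C@@H:1]1[CH3:6]>>C[C@H]([CH:4]=[C:2]=[CH2:8])[CH:1]=[CH2:6]`, what would one forecast from the structures alone for the barrier, the lengths of the breaking bonds and the look of the transition state, and what does the calculation give?

The forecaster thought at once of a hydrogen shift coupled to the opening of the three-membered ring. The structures allow that reading. In the reactant `[CH:8]#[C:2][C@@H:4]1[C@H:1]([CH3:6])[C@@H]1C` the ring carbon C1 carries the methyl carbon C6, and the neighbouring ring carbon C4 carries the ethynyl group made of C2 and C8. In the product `[CH2:8]=[C:2]=[CH:4][C@@H](C)[CH:1]=[CH2:6]` the ring is gone. C6-H6 breaks, C1-C4 breaks, and C8-H6 forms. C1-C6 rises to a double bond, C4-C2 rises to a double bond, and C2-C8 drops to a double bond, so that a vinyl group and an allene stand on one carbon chain. The reacting atoms H6, C6, C1, C4, C2 and C8 form a ring of six atoms at the transition state.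

On the barrier, the forecaster reasoned that opening the small ring should give back energy and pull the barrier down. It reasoned also that bending the linear alkyne to accept the hydrogen at C8 would cost something. The barrier should therefore lie somewhat above that of the related shift with a vinyl group as acceptor. The methyl groups were expected to change this balance hardly at all.

On the geometry, the forecaster argued that the ring bond need not be stretched very much at the saddle point. It held that the hydrogen transfer would have to be under way when the ring bond gives way. A balanced transition state was therefore expected, with the hydrogen roughly midway between its two carbons. From this reasoning the forecaster guessed a length for each of the two breaking bonds and a position for the transition state.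

Now the calculation, beginning with the geometry. The two breaking bonds start as C6-H6 measuring 1.10 Å at the reactant end of the path and C1-C4 measuring 1.53 Å. The saddle point shows 1.43 Å for C8-H6 and 1.37 Å for C6-H6 and 1.99 Å for C1-C4 at the transition state. For the two bonds to the moving hydrogen, C8-H6 at the transition state, 1.43 Å, is longer than C6-H6, 1.37 Å. The calculation finds a single imaginary frequency of 1365i cm-1. In that mode C6-H6 makes up 52% of the stretching of the three forming and breaking bonds in the imaginary mode, C8-H6 makes up 47% of the stretching of the three forming and breaking bonds in the imaginary mode, and C1-C4 makes up 1% of the stretching of the three forming and breaking bonds in the imaginary mode.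

How far has each bond changed? A word on the measures is needed here: charges are IAO charges and bond orders are Wiberg bond orders in the IAO basis, at B3LYP-D3(BJ)/def2-SVP. The calculation gives C6-H6 with a bond order of 0.50 at the transition state, C8-H6 with a bond order of 0.41 and C1-C4 with a bond order of 0.42. The bonds of the carbon frame appear as C1-C6 with a bond order of 1.38, C4-C2 with a bond order of 1.50 and C2-C8 with a bond order of 2.30. Counted as progress, on average the three forming and breaking bonds stand at 49% of their change in bond order. For the hydrogen, at the transition state, C6-H6 and C8-H6 are about equally far along. As for the course of the reaction, along the path the bonds change in one stage. The moving hydrogen is found as H6 with a charge of 0.13 e at the reactant end of the path and as H6 with a charge of 0.15 e at the transition state.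

The energies come next, and their convention is this: the level is ωB97M-V/def2-TZVP//B3LYP-D3(BJ)/def2-SVP in the gas phase and the energies are given in electronic energy, unless something else is named; a barrier is counted from the minimum at the reactant end of the path. The calculation gives a 42.2 kcal/mol barrier in electronic energy above the minimum at the reactant end of the path at ωB97M-V/def2-TZVP//B3LYP-D3(BJ)/def2-SVP in the gas phase. With the other functionals set beside it, on this one geometry the barrier in electronic energy above the minimum at the reactant end of the path in the gas phase comes to 36.6 kcal/mol at B3LYP-D3(BJ)/def2-SVP, 43.1 kcal/mol at M06-2X/def2-TZVP and 42.2 kcal/mol at ωB97M-V/def2-TZVP. Between reactant and product the calculation gives a reaction energy of -3.2 kcal/mol in electronic energy between the minima at the two ends of the path at ωB97M-V/def2-TZVP//B3LYP-D3(BJ)/def2-SVP in the gas phase.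

The verdicts follow, guess by guess. On the height of the climb, the blind forecast of 34.0 kcal/mol for the barrier in electronic energy above the minimum at the reactant end of the path at ωB97M-V/def2-TZVP//B3LYP-D3(BJ)/def2-SVP in the gas phase came out 8.2 kcal/mol too low. On the bond from the methyl carbon to the hydrogen, the blind forecast of 1.35 Å for C6-H6 at the transition state came out 0.02 Å too short, which counts as a hit. On the ring bond, the forecast of 2.05 Å for C1-C4 came out 0.06 Å too long, which counts as a hit. On the position of the saddle point, the blind forecast that the transition state would be central holds: this is a central transition state.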